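Read the groups off this step as drawn: `C[CH:6]1[C:3](O)([CH:7]=O)[C:8]1(C)C>>C[CH:6]([CH:7]=O)[C:3](O)=[C:8](C)C`. The steps of its class are taken from two public data sets and computed anew: those in which the same pattern of bonds between the same elements forms, breaks and changes in order.

What do you see on the left-hand side? You see a cyclopropane ring, and its three carbons are C3, C6 and C8. Each of them carries its own set of groups. C3 holds a hydroxyl group and a formyl group, and the carbon of that formyl group is C7. C6 holds a methyl group and one hydrogen. C8 holds two methyl groups and no hydrogen. The molecule is therefore a ring with an oxygen and an aldehyde carbon on the same ring atom, and with methyl groups on both neighbouring ring atoms.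

Which bonds change on the way to the right-hand side? Look at C7. The C3-C7 bond breaks and the C6-C7 bond forms, and C7 keeps its oxygen and its hydrogen. What happens to the ring? The C8-C6 bond breaks, and the three-membered ring is gone. Two bonds break and one bond forms, and the link between C3 and C6 stands on both sides of the arrow.

What is new in the product? The C3-C8 bond rises to a double bond, and C3 still bears its hydroxyl group, which makes the product an enol. C8 bears its two methyl groups at the far end of that double bond. C6 now bears the formyl group beside its methyl group and its hydrogen. At the saddle point the reacting atoms form a ring of four atoms.

Counted from the minimum at the reactant end of the path: electronic energies, gas phase, geometries from B3LYP-D3(BJ)/def2-SVP throughout. Between M06-2X/def2-TZVP and ωB97M-V/def2-TZVP this step's barrier moves by 0.0 kcal/mol: from 66.4 kcal/mol to 66.4 kcal/mol. Over 413 steps of the class, computed alike, that change has a median of +0.6 kcal/mol; its middle eight tenths run from -0.9 kcal/mol to +1.7 kcal/mol: this step lies inside that span. What to allow for on a next step of this class computed alike: 1.5 kcal/mol around the barrier at M06-2X/def2-TZVP with the class's median added, as in eight of ten or more of these steps. For this step the sum is 67.0 kcal/mol and the barrier at ωB97M-V/def2-TZVP 66.4 kcal/mol: 0.6 kcal/mol apart, within the allowance; with nothing added the two barriers lie 0.0 kcal/mol apart; this step is one of the 413 steps counted.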